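`C[O:9][C:7]1(C)C[CH2:5][C:3]1(C)O`

C3 carries a methyl group and a hydroxyl group; its ring neighbour C7 carries a methyl group and a methoxy group, bonded through O9; beside C3 stands C5, a methylene carbon with two hydrogens: `C[O:9][C:7]1(C)C[CH2:5][C:3]1(C)O>>C[O:9][C:3](C)(O)[C:7]1(C)C[CH2:5]1`. A carbon-carbon bond forms, a carbon-oxygen bond forms, a carbon-carbon bond breaks and a carbon-oxygen bond breaks: this pattern the step shares with the other members of its class, steps that start from one molecule, all from two public data sets, all recomputed at one level. The sorting looks at the changing bonds and at which of them share an atom, at nothing beyond in the molecule; the members hold up to 10 non-hydrogen atoms.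

What is the reactant? It is a neutral cyclobutane with four ring carbons. The ring runs from C3 through C5 and an unlabelled methylene carbon to C7, and closes back on C3.

Which bonds change? Two bonds break and two form. On the carbon side, C3-C5 breaks and C7-C5 forms: C5 exchanges C3 for C7 as its partner. On the oxygen side, C7-O9 breaks and C3-O9 forms: O9 exchanges C7 for C3 as its partner.

Which atoms take part at the saddle point? There the reacting atoms C3, C5, C7 and O9 form a ring of four atoms.

What is new in the product? It is an isomer of the reactant, with no atom gained or lost, and it holds a cyclopropane of three carbons: C7, C5 and the unlabelled methylene carbon. C7 bears its methyl group on that ring. C3 stands outside the ring and now bears two oxygens, O9 of the methoxy group and that of the hydroxyl group, beside its methyl group.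

One level throughout, B3LYP-D3(BJ)/def2-SVP, geometries and harmonic frequencies included; 298.15 K, an ideal gas at 1 atm; in this class one molecule passes through the saddle point; each barrier is taken from the minimum at the reactant end of the path. To the electronic barrier are added the changes in zero-point energy and thermal enthalpy and the entropy term, which is minus the temperature times the change in entropy. This step has an electronic barrier of 80.1 kcal/mol; in free energy it stands at 74.5 kcal/mol: a correction of -5.6 kcal/mol. Among 92 steps of this class the correction runs from -6.5 kcal/mol to -2.4 kcal/mol in four cases of five, with -4.9 kcal/mol as its median; the step told here lies inside that range. For a further step of the class: its electronic barrier less 4.9 kcal/mol, margin 2.5 kcal/mol: enough in at least four of five counted steps. Tried on this step: 80.1 kcal/mol with 4.9 kcal/mol taken off comes to 75.2 kcal/mol; the calculation gives 74.5 kcal/mol: 0.7 kcal/mol off, inside the margin.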